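Which bonds have to be made and broken in `CC(=O)O[C:5]1=[CH:1][CH2:7][C:6](=O)[O:4][C@H:2]1C>>CC(=O)O/[C:5]([CH:1]=[CH2:7])=[CH:2]/C.O=[C:6]=[O:4]`? The step drawn here, read from left to right, is a retro-hetero-Diels-Alder loss of carbon dioxide from a 3,6-dihydro-2-pyranone to a diene. Two bonds break, C7-C6 and C2-O4, and no new bond joins atoms that stand apart in the reactant. What is the reactant? It is a six-membered ring of C5, C1, C7, C6, O4 and C2, and it contains a cyclic ester: C6 carries a carbonyl oxygen and is bonded to the ring oxygen O4. C5 and C1 share the ring double bond. C5 carries the acetoxy group through its oxygen, and C1 carries one hydrogen. C7 is a methylene carbon between C1 and C6. C2 carries a methyl group and one hydrogen, and it is the stereocentre of the ring. What do you get on the product side? C6 leaves with O4 and its carbonyl oxygen as carbon dioxide, and O4-C6 rises to a double bond. In the diene, C7-C1 and C5-C2 each rise to a double bond, while C1-C5 drops to a single bond. As drawn, the acetoxy group on C5 and the methyl group on C2 stand trans across C5-C2. The geometries are those optimised in the gas phase, and a solvent model enters by single-point energies on them; the level is B3LYP-D3(BJ)/def2-SVP throughout, and the kind of energy is electronic; each barrier stands above the reactant at its lowest located minimum. This step has a barrier of 42.8 kcal/mol in the gas phase and one of 41.4 kcal/mol in a conductor-like polarizable continuum model of toluene; the shift with the change of medium is -1.4 kcal/mol. Among the steps counted for the class, 493 in all, the median of the shifts is -1.2 kcal/mol, and -2.2 kcal/mol to -0.4 kcal/mol is the span of eight in ten; this step, itself counted, lies within that span. Should a further step of the class come up, take 1.2 kcal/mol off its barrier in the gas phase to estimate the one in the conductor-like model of toluene, in most cases within 1.0 kcal/mol, the farthest that the span runs from its median; no error of a continuum model is in that margin, only the spread of the shift; with 1.0 kcal/mol of margin on 1.2 kcal/mol, eight cases of ten share the sign of the shift, while its size runs from -2.2 kcal/mol to -0.4 kcal/mol. For the step at hand, 42.8 kcal/mol less 1.2 kcal/mol gives 41.6 kcal/mol, while the conductor-like model of toluene gives 41.4 kcal/mol; the two lie 0.2 kcal/mol apart, inside the margin; had nothing been taken off, 1.4 kcal/mol would lie between the two.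

How often such an estimate holds was counted on some computed cases of the class; for further cases it may hold less often.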